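`O=C(N1Cc2c(cccc2)C1)c1cc(c(O)[c:6]c1OC[CH:4]=[CH2:3])Sc1cc(ccc1)OC`

The bonds to look at are C4-C6, which has to be made, and C3-C4, the double bond of the allyl group, in this step: `O=C(N1Cc2c(cccc2)C1)c1cc(c(O)[c:6]c1OC[CH:4]=[CH2:3])Sc1cc(ccc1)OC>>c12CN(Cc1cccc2)C(=O)c1cc(Sc2cccc(c2)OC)c([c:6]2[C@H:4]([CH2:3])COc21)O`. The drawing shows a five-membered ring closure by an aryl radical on an allyl group. C6 is the ring carbon that carries the radical. C4 is the inner alkene carbon of the allyl group, and C3 is its terminal methylene. No bond is drawn as breaking. C3-C4 becomes a single bond, and C3 carries the radical in the product. One neighbour of C6 bears the allyl ether oxygen, and the other bears the hydroxyl group. The amide group stands on the ring carbon beside the ether carbon, and the aryl sulfide stands beside the hydroxyl carbon.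

How far apart are C4 and C6 at the saddle? How much has the alkene bond stretched there? What is the barrier, and where does the step land?

The transition state has C4-C6 at 2.35 Å in the transition state, alongside a C3-C4 distance of 1.34 Å in the transition structure. For comparison, the alkene shows a C3-C4 length of 1.32 Å at the start of the path. The closed ring has C4-C6 of length 1.52 Å at the path's product end, with a C3-C4 distance of 1.48 Å in the path's last minimum.

Now the energy: counting starts at the starting minimum, with gas-phase electronic energy. The origin of the structures and energies is OrbMol v2, which is a neural network potential. The ring closure has a barrier that comes to 1.9 kcal/mol. The calculation puts the landing at a reaction energy that comes to -35.9 kcal/mol from start to end of the path. The path was traced from a single starting conformer. The potential aims to copy ωB97M-V/def2-TZVPD.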